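Five reacting atoms form the ring at the transition state of this reaction, and I start from the drawing: `N#CC[N:8]=[N+:9]=[N-:4].CCO[CH:1]=[C:3](C)C>>CCO[C@H:1]1[N:4]=[N:9][N:8](CC#N)[C:3]1(C)C`. In the azide the chain runs N8, N9, N4, and N8 carries a methylene group with the cyano group on it. In the alkene, C1 bears the ethoxy group and one hydrogen, and C3 bears two methyl groups. Two bonds form: N8-C3 and N4-C1. The carbon-carbon double bond C3-C1 drops to a single bond, and N8-N9 drops to a single bond. As drawn, from left to right, this step is a 1,3-dipolar cycloaddition of an azide to an alkene.

Any chemist can read those bonds off the drawing. The price of the step is another matter. A barrier in a paper is always a barrier at some level, and I want to see it at each level on offer. How high is the barrier here? And how far does that number differ from level to level for this one saddle point?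

The saddle point and the minima on both sides were optimised at B3LYP-D3(BJ)/def2-SVP, in the gas phase. The other two levels, M06-2X/6-31G(d) and ωB97X-D/6-311+G(d,p), are single-point calculations on those structures. For the numbers that come next, unless the sentence names something else, read every energy as electronic energy at B3LYP-D3(BJ)/def2-SVP in the gas phase and every barrier as measured from the separated molecules. On the level that produced the structures, the calculation gives the step a 13.2 kcal/mol barrier at B3LYP-D3(BJ)/def2-SVP in the gas phase, in electronic energy, above the separated molecules. The first single point assigns it an 18.2 kcal/mol barrier at M06-2X/6-31G(d)//B3LYP-D3(BJ)/def2-SVP in the gas phase, in electronic energy, above the separated molecules. The second single point assigns it an 18.7 kcal/mol barrier at ωB97X-D/6-311+G(d,p)//B3LYP-D3(BJ)/def2-SVP in the gas phase, in electronic energy, above the separated molecules.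

Now the other end of the path: the ring product set against the two starting molecules. The structures' own level comes to a reaction energy of -31.1 kcal/mol at B3LYP-D3(BJ)/def2-SVP in the gas phase, in electronic energy, between the separate, relaxed molecules of the two sides. The first single point arrives at a reaction energy of -38.7 kcal/mol at M06-2X/6-31G(d)//B3LYP-D3(BJ)/def2-SVP in the gas phase, in electronic energy, between the separate, relaxed molecules of the two sides. The second single point arrives at a reaction energy of -35.6 kcal/mol at ωB97X-D/6-311+G(d,p)//B3LYP-D3(BJ)/def2-SVP in the gas phase, in electronic energy, between the separate, relaxed molecules of the two sides.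

Back to the barrier, which is the number I plan around. How far do the single points stand from the level of the structures? Going from B3LYP-D3(BJ)/def2-SVP to M06-2X/6-31G(d)//B3LYP-D3(BJ)/def2-SVP, in electronic energy in the gas phase, raises the barrier, counted from the separated molecules, by 5.0 kcal/mol. Turning to the other level, going from B3LYP-D3(BJ)/def2-SVP to ωB97X-D/6-311+G(d,p)//B3LYP-D3(BJ)/def2-SVP, in electronic energy in the gas phase, raises the barrier, counted from the separated molecules, by 5.5 kcal/mol.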